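Reading `C[C@@H:4]1[CH:8]=[C:6](c2cccc(F)c2)[CH2:2][C:5]1=[O:9]>>C/[CH:4]=[CH:8]\[C:6](c1cccc(F)c1)=[CH2:2].[C-:5]#[O+:9]` the way I read any scheme, I start with the bonds to be made and broken. C4-C5 and C2-C5 break, and these are the two ring bonds at the carbonyl carbon C5. No bond forms between atoms that were unconnected. C4-C8 rises to a double bond, and C6-C2 rises to a double bond. C8-C6 drops to a single bond. C5-O9, a double bond in the ketone, is drawn as the triple bond of carbon monoxide.

Now the reactant itself. It is a ring of five carbons with a ketone in it. Going round from the carbonyl, C5 is bonded to C4, a stereocentre that carries the methyl group. C4 is bonded to C8, and C8 is double-bonded to C6, which carries the fluorophenyl group. C6 is bonded to the methylene carbon C2, and C2 is bonded back to C5.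

On the product side, the chain that stays behind reads C4, C8, C6, C2 from the methyl group onward. The aryl group is still on C6, C2 is now a methylene end, and the stereocentre at C4 is gone. C5 and O9 leave as a small molecule of their own. As drawn, from left to right, this step is a cheletropic loss of carbon monoxide from a cyclic ketone to a diene.

Several things are open from the drawing alone. How high is the climb? Where along the path does the transition state lie? Do C4-C5 and C2-C5 let go of C5 together, or one after the other? And how do the two ends of the path compare?

To follow the path, two conventions are needed. Unless something else is named, an energy here is an electronic energy at B3LYP-D3(BJ)/def2-SVP in the gas phase, and a barrier is counted from the minimum at the reactant end of the path. Also, the charges are IAO charges and the bond orders are of Wiberg's kind, in the IAO basis.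

The place to look is the pair of ring bonds at C5, the atom they share: 3% into the stretch of the path in which the bonds change, the electronic energy at B3LYP-D3(BJ)/def2-SVP in the gas phase stands at 19.2 kcal/mol above the minimum at the reactant end of the path; C4-C5 is 1.63 Å long (bond order 0.88), C2-C5 is 1.62 Å long (0.90).

Next, go to the top of the profile. The transition state lies at 54% of the stretch of the path in which the bonds change. The calculation arrives there at a barrier in electronic energy above the minimum at the reactant end of the path at B3LYP-D3(BJ)/def2-SVP in the gas phase that comes to 58.0 kcal/mol. Beside it stands a barrier in electronic energy above the minimum at the reactant end of the path at ωB97M-V/def2-TZVP//B3LYP-D3(BJ)/def2-SVP in the gas phase that comes to 60.2 kcal/mol. Judged by how far the bond changes have come, the transition state is central.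

Now the pair of ring bonds again, and the question of their order. Along the path C2-C5 and C4-C5 change together. C4-C5 reaches half of its change at 48% of the stretch of the path in which the bonds change, and C2-C5 reaches half of its change at 48% of that stretch. C2-C5 and C4-C5 are about equally far along at the transition state.

A practical reader wants one more thing here: is there any resting point between the two ends of the path? The path runs in one stage.

What is left is the far side of the profile and the comparison of the two ends. Past the saddle point, the same pair at C5 remains the thing to look at: 74% into the stretch of the path in which the bonds change, the electronic energy at B3LYP-D3(BJ)/def2-SVP in the gas phase stands at 52.7 kcal/mol above the minimum at the reactant end of the path; C4-C5 is 2.34 Å long (bond order 0.17), C2-C5 is 2.37 Å long (0.17). The point at 74% of that stretch is not the path's end: its energy stands 22.7 kcal/mol above the minimum at the product end of the path. The step has a reaction energy of 30.0 kcal/mol in electronic energy between the minima at the two ends of the path at B3LYP-D3(BJ)/def2-SVP in the gas phase. B3LYP-D3(BJ)/def2-SVP puts this step's reaction energy too high: on the same geometries ωB97M-V/def2-TZVP gives +25.3 kcal/mol.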